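`C/[N:9]=[CH:8]/[CH:6]=[CH:1]\[O:2][C:7](=O)c1ccncc1`

N9-C7 and O2-C7 are the two bonds to track in `C/[N:9]=[CH:8]/[CH:6]=[CH:1]\[O:2][C:7](=O)c1ccncc1>>C[N:9](/[CH:8]=[CH:6]\[CH:1]=[O:2])[C:7](=O)c1ccncc1`. The step drawn here, read from left to right, is a 1,5-shift of an acyl group from oxygen to nitrogen.

The reactant is an enol ester of a pyridine carboxylic acid: O2 links the acyl carbon C7 to the vinyl carbon C1, and C1 is double-bonded to C6. C6 is singly bonded to C8, the carbon of an imine whose nitrogen N9 bears a methyl group. C7 carries its carbonyl oxygen and a pyridine ring, attached through the ring carbon opposite the ring nitrogen. N9-C7 forms and O2-C7 breaks, as C7 passes from O2 to N9. Along the chain, C1-O2 rises to a double bond and C6-C1 drops to a single bond. C8-C6 rises to a double bond and N9-C8 drops to a single bond. The product is an amide: N9 holds three carbons, namely the methyl carbon, C7 and C8. C1 ends as an aldehyde carbon, with O2 as its oxygen.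

Each barrier stands above the reactant at its lowest located minimum; every structure stays as optimised in the gas phase; a solvent model changes the energy alone; every barrier here is an electronic energy at B3LYP-D3(BJ)/def2-SVP. This step has a barrier of 11.4 kcal/mol in the gas phase and one of 8.5 kcal/mol in a conductor-like polarizable continuum model of acetonitrile; the shift with the change of medium is -2.9 kcal/mol. Across the 155 steps counted in this class, this change of medium moves the barrier by -1.8 kcal/mol in the median; -2.9 kcal/mol to -0.5 kcal/mol covers eight of ten steps; this step is one of the counted; it lies at the lower edge of that span. Turning to a further step of this class, the class's rule gives that step's barrier in the conductor-like model of acetonitrile as the one in the gas phase less 1.8 kcal/mol, in most cases within 1.3 kcal/mol, the farthest that the span runs from its median; the margin takes up the spread of the shift: how near a continuum model comes to a real solvent is another matter; the margin of this class is larger than half of its median shift (1.3 kcal/mol against 1.8 kcal/mol): in eight of ten counted steps the barrier shifts the same way, by -2.9 kcal/mol at one end and -0.5 kcal/mol at the other. This step's barrier by the rule is 11.4 kcal/mol less 1.8 kcal/mol, which is 9.6 kcal/mol, and the calculation in the conductor-like model of acetonitrile has 8.5 kcal/mol; the two lie 1.1 kcal/mol apart, inside the margin; without the 1.8 kcal/mol of the rule the gap is 2.9 kcal/mol.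

How often such an estimate holds was counted on some computed cases of the class; for further cases it may hold less often.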